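On seeing `[CH2:9]=[N:6][C:4]1(C)[O:3][CH:5]1[C:2]#N` beside `C/[C:4]([CH:5]=[O:3])=[N:6]/[CH2:9][C:2]#N`, the forecaster pictured a closed loop of electron flow through O3, C5, C2, C9, N6 and C4. The drawn structures set the task. The reactant holds a three-membered ring of C4, O3 and C5; C4 carries a methyl group and the imine nitrogen N6, and C5 carries the cyano carbon C2. In the product C4-O3 is broken and C5-C2 is broken, the new bond C9-C2 forms, C5-O3 rises to a double bond, C4-N6 rises to a double bond, and C9-N6 drops to a single bond. The forecaster reasoned that the cyano carbon would act as a bridging group that migrates from C5 to C9. It reasoned that this carbon could hold some negative charge on the way, and that the growing carbonyl at C5 would push it off. The opening of the small ring was expected to help the carbon-oxygen bond to stretch, and the imine carbon C9 was expected to accept the incoming group easily. The forecaster argued that the reorganisation of so many bonds in a cyclic and partly charge-separated arrangement should still cost energy, and on that reasoning it guessed the barrier. For the geometry, the forecaster expected the breaking C5-C2 bond to be stretched beyond a single bond, and it expected the forming C9-C2 contact to be slightly longer still, so that the cyano carbon would bridge almost symmetrically. The forecaster judged that an energy-releasing step should pull the saddle point one way and the reorganisation the other, so that its place would be central.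

In the optimised saddle point the reacting atoms form a ring of six atoms, with a single imaginary frequency of 521i cm-1. The new bond appears there as C9-C2 at 2.07 Å at the transition state, against C9-C2 at 1.47 Å at the product end of the path. The blind forecast of 2.20 Å for C9-C2 at the transition state is 0.13 Å longer than the calculated value and counts as a hit. The bond that releases the cyano group starts as C5-C2 at 1.45 Å at the reactant end of the path and stands as C5-C2 at 1.65 Å at the transition state. For this second distance, the forecast of 2.10 Å for C5-C2 is 0.45 Å longer than the calculated value. The ring bond to oxygen is found as C4-O3 at 2.25 Å. The lengths leave open how far each bond has changed, and for that question by bond order is meant the Wiberg bond order in the IAO basis, by charge the IAO charge. By this count C4-O3 has covered 90% of the way to its product bond order at the transition state, while C9-C2 has covered 32% of the way to its product bond order and C5-C2 has covered 28% of the way to its product bond order. On average the three forming and breaking bonds stand at 50% of their change in bond order. As to the place of the saddle point on the path, the blind forecast that the transition state would be central holds: the transition state is central. The height remains, and for the energies the level is B3LYP-D3(BJ)/def2-SVP in the gas phase and the energies are given in electronic energy, unless something else is named; a barrier is counted from the minimum at the reactant end of the path. The computed path has a reaction energy of -16.1 kcal/mol in electronic energy between the minima at the two ends of the path at B3LYP-D3(BJ)/def2-SVP in the gas phase. The climb to the saddle point comes out as a 40.1 kcal/mol barrier in electronic energy above the minimum at the reactant end of the path at B3LYP-D3(BJ)/def2-SVP in the gas phase. Regarding that height, the blind forecast of 34.0 kcal/mol for the barrier in electronic energy above the minimum at the reactant end of the path at B3LYP-D3(BJ)/def2-SVP in the gas phase lies 6.1 kcal/mol under the calculated value. B3LYP-D3(BJ)/def2-SVP puts this step's barrier too low: on the same geometries ωB97M-V/def2-TZVP gives 48.4 kcal/mol.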